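How high is the barrier of this step, `COC[N:6]=[N+:9]=[N-:2].C/[CH:4]=[CH:1]/[N+](=O)[O-]>>COC[N:6]1[N:9]=[N:2][C@@H:1]([N+](=O)[O-])[C@@H:4]1C`, and how much does that number depend on the level of theory?

Let's begin with the bonds. N6-C4 has to form, and N2-C1 has to form. Look at where those atoms sit. N6 is the azide nitrogen that carries the methoxymethyl group, and N2 is the terminal nitrogen at the other end of the azide. C4 is the alkene carbon with the methyl group, and C1 is the alkene carbon with the nitro group. Each end of the azide meets one end of the alkene. C4-C1 and N6-N9 each drop to a single bond, and no bond breaks as drawn. The product holds a five-membered ring of three nitrogens and two carbons. As drawn, from left to right, this step is a 1,3-dipolar cycloaddition of an azide to an alkene.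

Now to your question. The saddle point and the minima on both sides were optimised at B3LYP-D3(BJ)/def2-SVP, and every other level here is a single point on those geometries. Two things are open. What barrier does each level give for this one saddle point? And how far does each number differ from the one at the level of the optimisation?

One convention comes before any figure: unless something else is named, barriers are counted from the separated molecules and given in electronic energy, in the gas phase, at B3LYP-D3(BJ)/def2-SVP. For this step, the calculation starts us off with a 9.4 kcal/mol barrier at B3LYP-D3(BJ)/def2-SVP in the gas phase, in electronic energy, above the separated molecules. The first single point on those geometries delivers a 14.9 kcal/mol barrier at B3LYP-D3(BJ)/def2-TZVP//B3LYP-D3(BJ)/def2-SVP in the gas phase, in electronic energy, above the separated molecules. The second single point, which keeps the basis set of the optimisation, comes out at a 12.7 kcal/mol barrier at ωB97X-D/def2-SVP//B3LYP-D3(BJ)/def2-SVP in the gas phase, in electronic energy, above the separated molecules. The third has a 14.2 kcal/mol barrier at M06-2X/6-311+G(d,p)//B3LYP-D3(BJ)/def2-SVP in the gas phase, in electronic energy, above the separated molecules.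

Now look at the two ends of the step, the reactants and the product, with the levels in the same order. The optimisation's own level has a reaction energy of -28.8 kcal/mol at B3LYP-D3(BJ)/def2-SVP in the gas phase, in electronic energy, between the separate, relaxed molecules of the two sides. Next stands a reaction energy of -20.8 kcal/mol at B3LYP-D3(BJ)/def2-TZVP//B3LYP-D3(BJ)/def2-SVP in the gas phase, in electronic energy, between the separate, relaxed molecules of the two sides. The third figure for the step is a reaction energy of -35.5 kcal/mol at ωB97X-D/def2-SVP//B3LYP-D3(BJ)/def2-SVP in the gas phase, in electronic energy, between the separate, relaxed molecules of the two sides. The last of the four is a reaction energy of -31.6 kcal/mol at M06-2X/6-311+G(d,p)//B3LYP-D3(BJ)/def2-SVP in the gas phase, in electronic energy, between the separate, relaxed molecules of the two sides.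

That leaves your second point, the difference that each single point makes to the barrier, and we take the levels in the order used above. For the first single point, in electronic energy in the gas phase, the change from B3LYP-D3(BJ)/def2-SVP to B3LYP-D3(BJ)/def2-TZVP//B3LYP-D3(BJ)/def2-SVP raises the barrier, counted from the separated molecules, by 5.5 kcal/mol. Turning to the second, in electronic energy in the gas phase, the change from B3LYP-D3(BJ)/def2-SVP to ωB97X-D/def2-SVP//B3LYP-D3(BJ)/def2-SVP raises the barrier, counted from the separated molecules, by 3.3 kcal/mol. For the third, in electronic energy in the gas phase, the change from B3LYP-D3(BJ)/def2-SVP to M06-2X/6-311+G(d,p)//B3LYP-D3(BJ)/def2-SVP raises the barrier, counted from the separated molecules, by 4.8 kcal/mol.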